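The question is how high the barrier of the step `Br[c:5]1o[cH:7][cH:1][cH:3]1.FC[CH:8]=[O:6]>>FC[C@H:8]1[C@:5]2(Br)O[C@@H:7]([CH:1]=[CH:3]2)[O:6]1` stands and what its transition state looks like.

On seeing the structures, the forecaster thought of the furan ring as a four-carbon diene with C5 and C7 as its termini and of the carbonyl with C8 and O6 as the two-atom component. The step drawn here, read from left to right, is a hetero-Diels-Alder reaction of a diene with a heterodienophile. Partner A is `Br[c:5]1[cH:3][cH:1][cH:7]o1`, which bears C1, C3, C5 and C7, and partner B is `[O:6]=[CH:8]CF`, which bears O6 and C8.

C5 bears the bromine and C7 a hydrogen, and the ring oxygen links the two. C8 is the carbonyl carbon and carries the fluoromethyl group. Two bonds form, C5-C8 and C7-O6. In the drawn product C3-C1 rises to a double bond, C5-C3 and C1-C7 drop to single bonds, and C8-O6 drops to a single bond. The ring oxygen stays bonded to C5 and C7 and ends as a bridge across the new framework.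

The forecaster reasoned that C8 would be the electrophilic end of the carbonyl. It argued that the neighbouring fluoromethyl group would sharpen this character. The forecaster pictured the carbonyl oxygen as the electron-rich end. It judged that the ring oxygen would make the furan electron-rich. It assumed that the bromine on C5 would withdraw only slightly and that C5 would be a good nucleophilic terminus. The forecaster concluded that C5-C8 would be the advanced bond at the transition state and that C7-O6 would trail it as the weaker interaction. The forecaster guessed a length for each bond to match. The forecaster reasoned that the loss of the furan ring's stabilisation would push the free energy of activation upward. It argued that weak overlap between a carbonyl and a carbon diene in the absence of acid would do the same. The price of bringing two molecules together should add to both. It assumed that the product would gain only modest stabilisation. The forecaster inferred a central transition state from the average of one advanced bond and one trailing bond.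

In the calculation the saddle point has a single imaginary frequency of 523i cm-1. Its carbon-carbon contact shows C5-C8 measuring 1.90 Å at the transition state. The forecast of 2.05 Å for C5-C8 is 0.15 Å longer than the calculated value and counts as a hit. The carbon-oxygen contact shows C7-O6 measuring 1.98 Å. The forecast of 2.45 Å for C7-O6 is 0.47 Å longer than the calculated value. Of the stretching of the two forming bonds in the imaginary mode, C5-C8 makes up 58%. Next come C5-C8 measuring 1.57 Å at the product end of the path and C7-O6 measuring 1.45 Å.

For the electronic side of the picture, by bond order is meant the Wiberg bond order in the IAO basis, by charge the IAO charge, at B3LYP-D3(BJ)/def2-SVP. The two new bonds show a C5-C8 bond order of 0.56 at the transition state and a C7-O6 bond order of 0.38. Around the old ring there stand a C3-C1 bond order of 1.61, a C5-C3 bond order of 1.18 and a C1-C7 bond order of 1.23. The carbonyl has a C8-O6 bond order of 1.35. On progress, C5-C8 stands at 60% of its change in bond order, and C7-O6 stands at 42% of its change in bond order. On average the two forming bonds stand at 51% of their change in bond order. The blind forecast that the transition state would be central holds: the saddle point is central. Between the two molecules, partner A has given up 0.27 e of charge at the transition state, and partner B has taken up 0.27 e of charge at the transition state.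

Turning to energies, unless something else is named, barriers are counted from the separated molecules and given in free energy (low modes after Grimme, 1 atm), in the gas phase, at ωB97M-V/def2-TZVP//B3LYP-D3(BJ)/def2-SVP. Partner A has the HOMO of partner A at -6.3 eV at B3LYP-D3(BJ)/def2-SVP and the LUMO of partner A at -0.1 eV at B3LYP-D3(BJ)/def2-SVP. Partner B has the HOMO of partner B at -7.5 eV at B3LYP-D3(BJ)/def2-SVP and the LUMO of partner B at -1.3 eV at B3LYP-D3(BJ)/def2-SVP. The gap from the HOMO of partner A to the LUMO of partner B at B3LYP-D3(BJ)/def2-SVP, 5.0 eV, is smaller than the gap from the HOMO of partner B to the LUMO of partner A at B3LYP-D3(BJ)/def2-SVP, 7.4 eV. The next question is what it costs each partner to take up its shape at the saddle point. The electronic distortion energy of partner A at B3LYP-D3(BJ)/def2-SVP in the gas phase, 28.6 kcal/mol, is larger than that of partner B, 18.2 kcal/mol. In this balance, the 28.6 kcal/mol of electronic energy to distort partner A, the 18.2 kcal/mol of electronic energy to distort partner B and the electronic interaction energy of -27.3 kcal/mol between them add up to the barrier of 19.5 kcal/mol in electronic energy above the separated molecules at B3LYP-D3(BJ)/def2-SVP in the gas phase.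

In free energy the step carries a 16.1 kcal/mol reaction energy between the separate, relaxed molecules of the two sides, in free energy (low modes after Grimme, 1 atm) at ωB97M-V/def2-TZVP//B3LYP-D3(BJ)/def2-SVP in the gas phase. For the climb to the saddle point, the calculation gives a barrier that comes to 37.4 kcal/mol above the separated molecules, in free energy (low modes after Grimme, 1 atm) at ωB97M-V/def2-TZVP//B3LYP-D3(BJ)/def2-SVP in the gas phase. The blind forecast of 36.0 kcal/mol for the barrier in free energy (low modes after Grimme, 1 atm) above the separated molecules at ωB97M-V/def2-TZVP//B3LYP-D3(BJ)/def2-SVP in the gas phase lies 1.4 kcal/mol under the calculated value and counts as a hit.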